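In `C1C[O:6][CH2:1][CH2:7]O1>>C(C[O+:6]=[CH-:1])O[CH3:7]`, you have one bond to make, C7-H1, two to break, C1-H1 and C1-C7, and one, O6-C1, that rises to a double bond. By its class are meant the steps of two public data sets, computed anew, that share its pattern of bonds formed, broken and changed in order between the same elements.

What are you looking at on the left? The reactant is dioxane, a saturated six-membered ring in which two oxygens are separated from each other by two carbons on either side. It carries no substituent and no formal charge, and every carbon in it is a methylene group.

Which of these atoms are labelled? C1 and C7 are one of the two carbon pairs, bonded to each other. O6 is the ring oxygen on C1, and the other ring oxygen, unlabelled, stands on C7. So what sits at C1? O6, C7, the hydrogen H1 and one further hydrogen. And at C7? C1, the unlabelled oxygen and two unnamed hydrogens. The two remaining ring carbons link O6 to that second oxygen, and none of their bonds changes.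

Where does H1 go? It starts on C1 and ends on C7, its neighbour in the ring, and C1-C7 is the very bond that joins those two atoms. At the saddle point, C1, H1 and C7 form a three-membered ring, and O6-C1 lies outside it.

What is new in the product? The ring is open, and you have a chain with a new group at each end. C7 is now a methyl group on the unlabelled oxygen, with the former H1 as its third hydrogen. C1 now bears one hydrogen and a formal negative charge, and O6, doubly bonded to it, bears a formal positive charge.

Geometries from B3LYP-D3(BJ)/def2-SVP; on them electronic energies in the gas phase, barriers from the minimum at the reactant end of the path. From B3LYP/def2-SVP to B3LYP-D3(BJ)/def2-SVP this step's barrier goes from 87.5 kcal/mol to 87.3 kcal/mol: by -0.2 kcal/mol. The class's own record, 223 steps computed alike: a median move of -0.3 kcal/mol, eight of ten from -0.6 kcal/mol to +0.2 kcal/mol: this step lies inside that span. A small median move, -0.3 kcal/mol: what counts on a next step of this class computed alike is the allowance, 0.5 kcal/mol around the barrier at B3LYP/def2-SVP with the median added: it held in eight of ten or more of these steps. On this step itself 87.5 kcal/mol with the median added gives 87.2 kcal/mol, 0.1 kcal/mol from the 87.3 kcal/mol at B3LYP-D3(BJ)/def2-SVP: within that allowance; with nothing added the two barriers lie 0.2 kcal/mol apart; this step is one of the 223 steps counted.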